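`FC(F)(F)c1cccc([C:8]2=[CH:2][CH2:9][N:1]=[N:7][CH2:5]2)c1`

An aryl group, with a trifluoromethyl group meta to its point of attachment, sits on C8, one of the reacting atoms of the step `FC(F)(F)c1cccc([C:8]2=[CH:2][CH2:9][N:1]=[N:7][CH2:5]2)c1>>FC(F)(F)c1cccc([C:8]([CH:2]=[CH2:9])=[CH2:5])c1.[N:1]#[N:7]`. The step drawn here, read from left to right, is a retro-Diels-Alder loss of dinitrogen from a 3,6-dihydropyridazine to a diene. The left side is a single molecule, and its heterocycle is a six-membered ring of four carbon atoms and two adjacent nitrogen atoms. Within that ring, one double bond joins C8 to C2 and another joins N1 to N7. C2 carries one hydrogen atom and stands next to C8. The two carbon atoms bonded to the nitrogen atoms are both methylene groups: C9 is bonded to N1, and C5 is bonded to N7. Neither nitrogen atom bears a hydrogen atom or a substituent. The right side holds two separate molecules. One is dinitrogen, made of N1 and N7 alone. The other is an open-chain diene whose four carbon atoms run C5, C8, C2, C9, with the aryl group on the inner carbon C8 and methylene ends at C5 and C9. Two bonds break, C9-N1 and C5-N7, and the ring opens at both of them. No bond on the right joins two atoms that were unbonded on the left. C9-C2 rises to a double bond, and C8-C5 rises to a double bond. C2-C8 drops to a single bond. N7-N1, drawn double on the left, is drawn triple on the right. Both reaction energies are differences between the separate, relaxed molecules of the two sides, product side less reactant side; the class is one in which one molecule becomes two; a single level serves throughout, B3LYP-D3(BJ)/def2-SVP in the gas phase, for geometries and harmonic frequencies too. This step's reaction energy: -29.8 kcal/mol in electronic energy, -34.0 kcal/mol with zero-point energy; the correction is -4.2 kcal/mol. Zero-point energy is what vibrations hold even at absolute zero; two molecules made from one have fewer vibrations together than the one had. Over 8,144 computed steps of every class in which one molecule becomes two (up to 24 non-hydrogen atoms), -3.8 kcal/mol is the median correction, and from -5.0 kcal/mol to -2.4 kcal/mol lie four in five; where no class is known, take 3.8 kcal/mol off the electronic reaction energy and keep a margin of 1.4 kcal/mol. -4.0 kcal/mol is the median correction of 345 counted steps of this one class; four in five of them lie from -4.3 kcal/mol to -3.7 kcal/mol; the step told here stands inside that range. On a further step of the class the estimate of the reaction energy with zero-point energy is its electronic reaction energy less 4.0 kcal/mol, give or take 0.3 kcal/mol, as far as that range reaches from the median; a margin here is on the correction alone, not on the reaction energy's own accuracy. For this step the count of molecules alone leads to -33.6 kcal/mol, the calculation to -34.0 kcal/mol: a gap of 0.4 kcal/mol, inside the count's margin of 1.4 kcal/mol. With the class's median instead, -29.8 kcal/mol less 4.0 kcal/mol makes -33.8 kcal/mol, 0.2 kcal/mol away from the computed -34.0 kcal/mol, inside the class's margin of 0.3 kcal/mol; here the class's rule comes nearer. On the same geometries the more reliable ωB97M-V/def2-TZVP gives this step an electronic reaction energy of -35.6 kcal/mol.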